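I start with what is drawn. One partner is `[NH2:6][CH2:10][OH:5]`. Its carbon C10 carries an amino group through N6, a hydroxyl group through O5, and hydrogens, one of them H10. N6 carries H6. The other partner is `[H]/[N:3]=[N:9]\[H]`, two nitrogens N3 and N9 joined by a double bond, each with one hydrogen, both on the same side.

Where is the fork? I write both paths out. Path 2 is `[NH2:6][CH2:10][OH:5].[H]/[N:3]=[N:9]\[H]>>[NH:6]=[CH2:10].[NH2:3][NH:9][OH:5]`. Here N6-H6 breaks and H6-N3 forms. C10-O5 breaks and O5-N9 forms. The hydroxyl group leaves carbon and lands on nitrogen. The products are `C=N` and `NNO`.

Path 1 is `O[CH2:10][NH2:6].[H]/[N:3]=[N:9]\[H]>>[H]/[N:6]=[CH:10]\O.[NH2:3][NH2:9]`. Again N6-H6 breaks and H6-N3 forms. This time C10-H10 breaks and H10-N9 forms. The hydroxyl group stays on C10. The products are `[H]/N=C\O` and `NN`.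

What do the two share? In both, C10-N6 rises to a double bond. In both, N9-N3 drops to a single bond. In both, the reacting atoms form a ring of six atoms at the transition state. What differs is the group that travels to N9: a hydrogen or a hydroxyl group.

Now a guess made from the structures alone. The forecaster reasoned that the two nitrogens of the second partner should take up two hydrogens readily. It reasoned that the hydroxyl group on carbon should weaken the bond to the departing hydrogen. For the other path the forecaster argued that giving up a strong carbon-oxygen bond for a weak oxygen-nitrogen bond should be costly. It thought that moving a hydroxyl group between heavy atoms would be awkward. The forecaster expected that path 1 would have the lower barrier, and that the gap would be wide.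

I need a convention for the energies: what follows is electronic energy at ωB97M-V/def2-TZVP on geometries from B3LYP-D3(BJ)/def2-SVP in the gas phase wherever nothing else is named, with each barrier counted from the complex of the two partners. On the question of which barrier lies where, the blind forecast that path 1 would have the lower barrier holds: the barrier in electronic energy above the complex of the two partners at ωB97M-V/def2-TZVP//B3LYP-D3(BJ)/def2-SVP in the gas phase on path 2, 62.7 kcal/mol, is higher than that on path 1, 47.3 kcal/mol. As for the size of the separation, the blind forecast of 30.0 kcal/mol for the gap by which path 1 would lie below the other, both barriers taken in electronic energy above the complex of the two partners at ωB97M-V/def2-TZVP//B3LYP-D3(BJ)/def2-SVP in the gas phase, came out 14.6 kcal/mol too large.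

I commit to the verdict. In the calculation, the barrier in electronic energy above the complex of the two partners at ωB97M-V/def2-TZVP//B3LYP-D3(BJ)/def2-SVP in the gas phase of path 2 lies 15.4 kcal/mol above that of path 1. Path 1 is favoured over path 2, of the paths computed.

Next, the two ends of each path. The reaction energy in electronic energy between the minima at the two ends of the path at ωB97M-V/def2-TZVP//B3LYP-D3(BJ)/def2-SVP in the gas phase on path 1, -18.4 kcal/mol, is lower than that on path 2, 21.6 kcal/mol.

Now I look inside the transition states. A word on the measure: bond orders are Wiberg bond orders in the IAO basis, at B3LYP-D3(BJ)/def2-SVP. The transition state is central in both paths.

I take path 2. On the hydrogen side, N6-H6 has made 58% of its change in bond order at the transition state of path 2, and H6-N3 has made 56% of its change in bond order. At the transition state of path 2, N6-H6 and H6-N3 are about equally far along. On the oxygen side, C10-O5 has made 62% of its change in bond order at the transition state of path 2, and O5-N9 has made 41% of its change in bond order. C10-O5 is further along than O5-N9 at the transition state of path 2. The oxygen is between its two partners at that point.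

I turn to path 1. For the hydrogen from carbon, C10-H10 has made 64% of its change in bond order at the transition state of path 1, and H10-N9 has made 65% of its change in bond order. For the hydrogen from nitrogen, N6-H6 has made 28% of its change in bond order, and H6-N3 has made 28% of its change in bond order. At the transition state of path 1, C10-H10 is further along than N6-H6. At the transition state of path 1, H10-N9 is further along than H6-N3.

How evenly do the four bonds move in each ring? The synchronicity at the transition state of path 1, 0.74, is smaller than that at the transition state of path 2, 0.92.

And how far has each ring come overall? The mean share of their change in bond order that the four forming and breaking bonds have made at the transition state of path 2, 54%, is larger than that at the transition state of path 1, 47%.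

One check remains, the barriers at the level of the geometries. There the optimised structures give a barrier on path 2 of 53.4 kcal/mol in electronic energy above the complex of the two partners at B3LYP-D3(BJ)/def2-SVP in the gas phase. The other ring has a barrier on path 1 of 36.5 kcal/mol in electronic energy above the complex of the two partners at B3LYP-D3(BJ)/def2-SVP in the gas phase.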